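How close does the radical carbon come to the far end of the allyl group at the saddle point, and what does the closure cost? The step as drawn: `COC(=O)c1sc(CO)[c:6]c1N(C[CH:2]=[CH2:1])C(=O)Nc1ccc(C)cc1>>COC(=O)c1sc(CO)[c:6]2c1N(C(=O)Nc1ccc(C)cc1)C[CH:2][CH2:1]2`. The drawing shows a six-membered ring closure by an aryl radical on an allyl group.

Begin with what the drawing fixes. C6 is a carbon of the five-membered sulfur ring, it bears no hydrogen, and it carries the unpaired electron. One ring neighbour of C6 bears the hydroxymethyl group; the other bears a nitrogen, and the ester group stands on the next ring carbon, beside sulfur. That nitrogen carries the allyl group and a urea carbonyl whose second nitrogen holds the tolyl ring. C1 is the terminal methylene of the allyl group, and C2 is its inner carbon. One bond has to form, C1-C6. C1-C2 becomes single, and in the product the unpaired electron sits on C2.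

What has to be known next? How far apart are C1 and C6 in the transition state, and how much has the double bond changed there? The reactant supplies the reference, with C1-C2 at 1.32 Å at the reactant end. The transition state has C1-C6 at 2.35 Å in the transition state, next to C1-C2 measuring 1.34 Å at the saddle. And in the product? There the computation finds C1-C6 at 1.50 Å at the end of the path, beside a C1-C2 distance of 1.49 Å at the path's end.

What does the closure cost, and where does the step finish? Now the energies: gas-phase electronic energy is meant, counted from the path's first minimum. Both energies and geometries were obtained with OrbMol v2, a neural network potential. The closure of C1-C6 faces a barrier of 2.6 kcal/mol. The balance of the step is a -42.3 kcal/mol reaction energy from one end of the path to the other. The path started from a single initial conformer. The potential approximates ωB97M-V with def2-TZVPD.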